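How high is the barrier for this azide and this alkyne, when one saddle point seems to carry several different numbers?

Begin with the drawing, `COC[N:9]=[N+:5]=[N-:2].COCC[C:1]#[CH:7]>>COCC[c:1]1[n:2][n:5][n:9](COC)[cH:7]1`. On the azide, N9 carries a methoxymethyl group, N5 stands in the middle of the chain, and N2 at the other end carries nothing. On the alkyne, C7 carries a hydrogen and C1 carries a two-carbon chain ending in a methoxy group. Two bonds must form, N9-C7 and N2-C1. The drawn product holds a five-membered ring of three nitrogens and two carbons.

The step drawn here, read from left to right, is a 1,3-dipolar cycloaddition of an azide to an alkyne.

Before any calculation, what might one say from these structures? The forecaster reasoned that the ether chain should leave the triple bond neither activated nor deactivated. It thought the methoxymethyl group should pull only mildly on N9. The forecaster concluded that the frontier orbital gap should be large with no strong matching between the partners. It reasoned that bending both linear partners toward the ring would add to the cost. The forecaster expected a negative reaction energy because two pi bonds should give way to two sigma bonds.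

Now for numbers. Each one we meet belongs to the same saddle point, and what differs is how it is counted, so we need a place to start. The setting, unless another is named: electronic energy, ωB97M-V/def2-TZVP//B3LYP-D3(BJ)/def2-SVP, the gas phase, with a barrier measured from the separated molecules. There the calculation gives a 20.8 kcal/mol barrier above the separated molecules, in electronic energy at ωB97M-V/def2-TZVP//B3LYP-D3(BJ)/def2-SVP in the gas phase. On the height of this climb, the blind forecast of 24.0 kcal/mol for the barrier in electronic energy above the separated molecules at ωB97M-V/def2-TZVP//B3LYP-D3(BJ)/def2-SVP in the gas phase proved 3.2 kcal/mol too high.

Let us hold the saddle point still and change the kind of energy. The zero-point correction comes next, with a 21.5 kcal/mol barrier above the separated molecules, in electronic energy with zero-point energy at ωB97M-V/def2-TZVP//B3LYP-D3(BJ)/def2-SVP in the gas phase. Enthalpy is the following stop, with a 21.2 kcal/mol barrier above the separated molecules, in enthalpy at ωB97M-V/def2-TZVP//B3LYP-D3(BJ)/def2-SVP in the gas phase. The step to free energy yields a 33.4 kcal/mol barrier above the separated molecules, in free energy (harmonic, 1 atm) at ωB97M-V/def2-TZVP//B3LYP-D3(BJ)/def2-SVP in the gas phase.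

The treatment of low modes after Grimme gives each vibration an entropy between that of a harmonic oscillator and that of a free rotor, closer to the rotor the softer the vibration, while zero-point energy and enthalpy stay harmonic. Treated that way, the climb comes out as a 34.6 kcal/mol barrier above the separated molecules, in free energy (low modes after Grimme, 1 atm) at ωB97M-V/def2-TZVP//B3LYP-D3(BJ)/def2-SVP in the gas phase. Changing the standard state then gives a 31.5 kcal/mol barrier above the separated molecules, in free energy (harmonic, 1 M) at ωB97M-V/def2-TZVP//B3LYP-D3(BJ)/def2-SVP in the gas phase, and with the low-mode treatment a 32.7 kcal/mol barrier above the separated molecules, in free energy (low modes after Grimme, 1 M) at ωB97M-V/def2-TZVP//B3LYP-D3(BJ)/def2-SVP in the gas phase.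

Next, keep the geometries and change the method. On the geometries optimised at B3LYP-D3(BJ)/def2-SVP, the saddle point's and those of the minima on both sides, the barrier in electronic energy above the separated molecules in the gas phase comes to 15.0 kcal/mol at B3LYP-D3(BJ)/def2-SVP, 19.8 kcal/mol at B3LYP/6-31G(d), 18.6 kcal/mol at ωB97X-D/def2-SVP and 20.8 kcal/mol at ωB97M-V/def2-TZVP. Set against B3LYP-D3(BJ)/def2-SVP, B3LYP/6-31G(d)//B3LYP-D3(BJ)/def2-SVP raises the barrier, counted from the separated molecules, by 4.8 kcal/mol; both barriers are in electronic energy in the gas phase. Set against B3LYP-D3(BJ)/def2-SVP, ωB97X-D/def2-SVP//B3LYP-D3(BJ)/def2-SVP raises the barrier, counted from the separated molecules, by 3.6 kcal/mol; both barriers are in electronic energy in the gas phase.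

Finally comes the medium, with two continuum models for each of two solvents. The barrier, counted from the separated molecules, rises by 1.4 kcal/mol on the way from the gas phase into a conductor-like polarizable continuum model of acetonitrile, at B3LYP-D3(BJ)/def2-SVP, in electronic energy. The barrier, counted from the separated molecules, moves by 0.4 kcal/mol on the way from the gas phase into the SMD (solvation model based on density) continuum model of acetonitrile, at B3LYP-D3(BJ)/def2-SVP, in electronic energy: the two values count as about the same. The barrier, counted from the separated molecules, moves by 0.9 kcal/mol on the way from the gas phase into a conductor-like polarizable continuum model of toluene, at B3LYP-D3(BJ)/def2-SVP, in electronic energy: the two values count as about the same. The barrier, counted from the separated molecules, moves by 0.2 kcal/mol on the way from the gas phase into the SMD (solvation model based on density) continuum model of toluene, at B3LYP-D3(BJ)/def2-SVP, in electronic energy: the two values count as about the same.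

That leaves the question of where the step leads. The path shows a -65.2 kcal/mol reaction energy between the minima at the two ends of the path, in electronic energy at B3LYP-D3(BJ)/def2-SVP in the gas phase. It also has a -67.6 kcal/mol reaction energy between the minima at the two ends of the path, in electronic energy at ωB97M-V/def2-TZVP//B3LYP-D3(BJ)/def2-SVP in the gas phase. The two sides have a -75.2 kcal/mol reaction energy between the separate, relaxed molecules of the two sides, in electronic energy at ωB97M-V/def2-TZVP//B3LYP-D3(BJ)/def2-SVP in the gas phase. The blind forecast of -60.0 kcal/mol for the reaction energy in electronic energy between the separate, relaxed molecules of the two sides at ωB97M-V/def2-TZVP//B3LYP-D3(BJ)/def2-SVP in the gas phase proved 15.2 kcal/mol too high.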